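What happens when this peroxy acid meets this allylic alcohol, and how high is the barrier of the step?

In `C/[CH:4]=[CH:2]\CO.FC(F)(F)[C:8](=[O:7])[O:5][OH:10]>>C[C@@H:4]1[C@H:2](CO)[O:10]1.FC(F)(F)[C:8]([OH:7])=[O:5]`, the alkene carbon C4 bears a methyl group and one hydrogen, and its neighbour C2 bears a hydroxymethyl group and one hydrogen. The other partner, `[O:7]=[C:8]([O:5][OH:10])C(F)(F)F`, is a peroxy acid: C8 carries the trifluoromethyl group, is double-bonded to O7 and single-bonded to O5, and O5 is bonded to O10, which holds H10.

Now go to the right-hand side and ask where each of these atoms ends up. The product `C[C@H:4]1[O:10][C@H:2]1CO` holds a three-membered ring of two carbons and one oxygen, with the methyl group on one ring carbon and the hydroxymethyl group on the other. That ring oxygen is O10, bonded to C4 and to C2, so O10 passes from one partner to the other. Hence C4-O10 forms, C2-O10 forms, and C4-C2 drops to a single bond. The hydroxyl oxygen of the side chain carries no label, and no bond at it changes.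

The second product, `[O:5]=[C:8]([OH:7])C(F)(F)F`, is trifluoroacetic acid. Its hydrogen (the former H10) is bonded to O7, the carbonyl oxygen of the peroxy acid, and its carbonyl oxygen is O5. So O10-H10 breaks, H10-O7 forms, O10-O5 breaks, O5-C8 rises to a double bond, and C8-O7 drops to a single bond. The two oxygens on C8 have swapped roles, and the trifluoromethyl group stays in place. All of these bond changes belong to the same step, and that step has one saddle point.

How high, then, is the barrier of that step?

Energies are electronic, at B3LYP-D3(BJ)/def2-SVP; the barrier is counted from the complex of the two partners; each number in a solvent rests on single points at the gas-phase geometries and is set against the gas phase; 0.5 kcal/mol or less counts as about the same. The calculation gives a barrier of 16.3 kcal/mol in the gas phase. The conductor-like model lowers the barrier by 3.6 kcal/mol in acetonitrile and lowers it by 1.9 kcal/mol in toluene. SMD lowers the barrier by 2.9 kcal/mol in acetonitrile and lowers it by 1.4 kcal/mol in toluene. Between the conductor-like model and SMD the barrier differs most for acetonitrile: by 0.7 kcal/mol, SMD's being the higher. Charges are IAO charges.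

The named atoms are, as drawn, the alkene carbons C4 and C2, the peroxide oxygens O10 and O5, the carbonyl oxygen O7, the carbonyl carbon C8 and the acid hydrogen H10; at them C4-O10, C2-O10 and H10-O7 form, O10-H10 and O10-O5 break, O5-C8 rises to a double bond, C4-C2 drops to a single bond, and C8-O7 drops to a single bond. The named atoms bear about as much charge, whatever its sign, at the transition state as at the reactant end of the path. Take 100 steps computed alike whose named atoms bear about as much charge, signs aside, at the transition state: acetonitrile in the conductor-like model lowers the barrier in 46 of them, leaves it about the same in 36 and raises it in 18; this step is among the 46 with the lower barrier; in SMD acetonitrile lowers this step's barrier.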